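In `C=[C:4]([C:9](N)=O)[NH:2][NH2:3]>>N[CH:9]=O.[H]/[N:3]=[NH+:2]\[C-:4]=C`, how do I read the bonds, and what do I allow for on the barrier?

Start with the labels: C9-H3 forms, C9-C4 and N3-H3 break, and N2-N3 rises to a double bond. In this step, as in every member of its class, a carbon-hydrogen bond forms, a carbon-carbon bond breaks, a hydrogen-nitrogen bond breaks and a nitrogen-nitrogen single bond becomes a double bond; the members are steps that start from one molecule, all from a public data set and recomputed here. For the class it counts which bonds change and which of them share an atom, nothing else in the molecule; no member has more than 10 non-hydrogen atoms.

The reactant is an acrylamide with a hydrazinyl group on its alpha carbon. That carbon is C4, and it carries three things: a double bond to a terminal methylene group, a single bond to the carbonyl carbon C9, and a single bond to N2. C9 bears the carbonyl oxygen and an amino group. N2 bears one hydrogen and links C4 to N3, the end of the hydrazinyl chain. N3 bears two hydrogens, and one of them is H3.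

Two molecules stand on the product side. One is formamide, with the former H3 now on C9. The other is a chain of four heavy atoms, running from N3 through N2 and C4 to the methylene carbon. In it, N3 now bears a single hydrogen, N2 bears one hydrogen and a formal positive charge, and C4 bears a formal negative charge.

Counted from the minimum at the reactant end of the path: electronic energies, gas phase, geometries from B3LYP-D3(BJ)/def2-SVP throughout. 79.6 kcal/mol at B3LYP-D3(BJ)/def2-SVP, 85.8 kcal/mol at ωB97M-V/def2-TZVP: this step's barrier moves by +6.2 kcal/mol between the two. That move has a median of +7.3 kcal/mol in its class (57 steps computed alike) and runs from +5.9 kcal/mol to +8.8 kcal/mol in eight of ten: this step lies inside that span. Add the class's median to a barrier at B3LYP-D3(BJ)/def2-SVP: in eight of ten or more of these steps the sum lay within 1.5 kcal/mol of the barrier at ωB97M-V/def2-TZVP; on a next step of the class allow for as much. Taken as it is, this step's barrier at B3LYP-D3(BJ)/def2-SVP misses the one at ωB97M-V/def2-TZVP by 6.2 kcal/mol; the class's median added gives a sum of 86.9 kcal/mol, 1.1 kcal/mol away: within the allowance. The 57 steps counted include this step.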